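Bonds to make and break, read from `Br[C:5]([CH:4]=[CH2:2])=[CH2:1].C[C:8](C1CC1)=[S:7]>>C[C@@:8]1(C2CC2)[CH2:2][CH:4]=[C:5](Br)[CH2:1][S:7]1`: C2-C8 and C1-S7 are the two that form, and none breaks outright.

The step drawn here, read from left to right, is a hetero-Diels-Alder reaction of a diene with a thiocarbonyl compound.

The diene `[CH2:2]=[CH:4][C:5](=[CH2:1])Br` is a four-carbon chain with two methylene ends, C1 and C2. C5 carries the bromine and is double-bonded to C1, C4 carries one hydrogen and is double-bonded to C2, and C4-C5 is the single bond between them. The thiocarbonyl partner `C[C:8](=[S:7])C1CC1` has C8 double-bonded to S7, with a methyl group and a cyclopropyl group on C8. C8-S7 drops to a single bond, C2-C4 drops to a single bond, C5-C1 drops to a single bond, and C4-C5 rises to a double bond.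

New in the product `C[C@@:8]1(C2CC2)[CH2:2][CH:4]=[C:5](Br)[CH2:1][S:7]1` is a six-membered ring holding sulfur. C8 now bears S7, C2, the methyl group and the cyclopropyl group, and is drawn as a stereocentre. C1 is a methylene between C5 and S7, C2 a methylene between C4 and C8, and the bromine stands on C5 of the ring double bond.

Both barriers are electronic energies in the gas phase, counted from the separated molecules, on geometries from B3LYP-D3(BJ)/def2-SVP. From M06-2X/def2-TZVP to ωB97M-V/def2-TZVP this step's barrier goes from 15.2 kcal/mol to 15.8 kcal/mol: by +0.6 kcal/mol. The 148 steps of its class computed alike show +0.6 kcal/mol in the median for that change, eight of ten between -0.5 kcal/mol and +1.2 kcal/mol: this step lies inside that span. The class moves by +0.6 kcal/mol in the median, by less than its allowance; on a single step the median may help or not; take what M06-2X/def2-TZVP gives for the barrier of a next step computed alike, add the class's median, and the result estimates the ωB97M-V/def2-TZVP barrier within an allowance of 1.1 kcal/mol: in eight of ten cases or more a counted step stayed within the allowance. By themselves this step's two barriers differ by 0.6 kcal/mol; the median puts the sum at 15.8 kcal/mol, a distance of 0.0 kcal/mol: within the allowance. This step is not among the 148 steps counted.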